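`CS/[CH:1]=[CH:4]/[CH:2]=[CH2:5].CCOC(=O)C[CH:7]=[O:3]`

Exam question: for the step below, what does each of three levels of theory give for the barrier and for the reaction energy?

The ring in which the bonds change holds six atoms at the saddle point, the reacting atoms C1, C4, C2, C5, O3 and C7 of `CS/[CH:1]=[CH:4]/[CH:2]=[CH2:5].CCOC(=O)C[CH:7]=[O:3]>>CCOC(=O)C[C@@H:7]1[C@@H:1](SC)[CH:4]=[CH:2][CH2:5][O:3]1`, and the transition state is exo. As drawn, from left to right, this step is a hetero-Diels-Alder reaction of a diene with a heterodienophile.

Read the left side atom by atom. C1 carries the sulfur of the methylthio group, C1 and C4 share a double bond, C4 is joined to C2 by a single bond, and C2 and C5 share the second double bond, with C5 as the methylene end. In the other molecule, C7 is the aldehyde carbon, double-bonded to O3, and it carries the methylene group that leads to the ester group. On the right side, C1-C7 is a new bond and C5-O3 is a new bond, so two bonds form. C1-C4 drops to a single bond, C2-C5 drops to a single bond, C7-O3 drops to a single bond, and C4-C2 rises to a double bond.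

How high is the barrier to these changes, what energy separates the two sides, and how far does each number differ from level to level? The saddle point and the minima on both sides were optimised at B3LYP-D3(BJ)/def2-SVP in the gas phase; B3LYP/def2-SVP and M06-2X/def2-TZVP are single points on those structures.

The setting, unless another is named: electronic energy, B3LYP-D3(BJ)/def2-SVP, the gas phase, with a barrier measured from the separated molecules. Which way does the barrier shift on leaving the level of the optimisation, and by how much? Take the single point on the same basis set first: in electronic energy in the gas phase, the change from B3LYP-D3(BJ)/def2-SVP to B3LYP/def2-SVP//B3LYP-D3(BJ)/def2-SVP raises the barrier, counted from the separated molecules, by 11.3 kcal/mol. The level with the other functional and the other basis set comes next: in electronic energy in the gas phase, the change from B3LYP-D3(BJ)/def2-SVP to M06-2X/def2-TZVP//B3LYP-D3(BJ)/def2-SVP raises the barrier, counted from the separated molecules, by 7.4 kcal/mol.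

What, then, is the barrier itself at each level? Keeping the structures of the saddle point and of the minima on both sides as B3LYP-D3(BJ)/def2-SVP gave them, the barrier in electronic energy above the separated molecules in the gas phase is 15.9 kcal/mol at B3LYP-D3(BJ)/def2-SVP, 27.2 kcal/mol at B3LYP/def2-SVP and 23.3 kcal/mol at M06-2X/def2-TZVP.

Now the reaction energies, in the same order of levels, for the step from `C=C/C=C/SC` and `CCOC(=O)CC=O` to `CCOC(=O)C[C@H]1OCC=C[C@@H]1SC`. The level of the optimisation yields a -28.0 kcal/mol reaction energy at B3LYP-D3(BJ)/def2-SVP in the gas phase, in electronic energy, between the separate, relaxed molecules of the two sides. The single point on the same basis set yields a -19.3 kcal/mol reaction energy at B3LYP/def2-SVP//B3LYP-D3(BJ)/def2-SVP in the gas phase, in electronic energy, between the separate, relaxed molecules of the two sides. The remaining single point yields a -28.8 kcal/mol reaction energy at M06-2X/def2-TZVP//B3LYP-D3(BJ)/def2-SVP in the gas phase, in electronic energy, between the separate, relaxed molecules of the two sides.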